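`C[CH3:1].N=[C:9]=[N:2]C=O`

C1-C9, N2-H1, C1-H1, N2-C9: those four are the ones to track in `C[CH3:1].N=[C:9]=[N:2]C=O>>[H]/N=[C:9](/[NH:2]C=O)[CH2:1]C`. The bonds that change in this step: a carbon-carbon bond forms, a hydrogen-nitrogen bond forms, a carbon-hydrogen bond breaks and a carbon-nitrogen double bond becomes a single bond; the members of its class, steps that start from two molecules, drawn from a public data set and recomputed here, share this pattern. The sorting looks at the changing bonds and at which of them share an atom, at nothing beyond in the molecules; the members hold up to 10 non-hydrogen atoms.

Two molecules go in and one comes out. One is ethane, `C[CH3:1]`: two methyl carbons joined to each other, with only hydrogens on them. C1 is one of those carbons and H1 is one of its three hydrogens. The other molecule, `N=[C:9]=[N:2]C=O`, is a carbodiimide: C9 stands in the middle, double-bonded to a nitrogen on each side. One of those nitrogens is unlabelled and carries a single hydrogen. The other is N2, and it carries a formyl group.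

C1-H1 breaks, and H1 ends up on N2 as the new N2-H1 bond. C1 is then joined to the central carbon through the new C1-C9 bond. N2-C9 drops to a single bond. At the saddle point C1, H1, N2 and C9 make a ring of four atoms.

New in the product, the amidine `[H]/N=[C:9](\[CH2:1]C)[NH:2]C=O`: C9 bears an ethyl group with C1 as its methylene, and N2 bears the former H1 along with the formyl group.

Geometries from B3LYP-D3(BJ)/def2-SVP; on them electronic energies in the gas phase, barriers from the separated molecules. The barrier of this step: 73.5 kcal/mol at B3LYP/def2-SVP; 69.5 kcal/mol at B3LYP-D3(BJ)/def2-SVP; the move, -4.0 kcal/mol. Over 76 steps of the class, computed alike, that change has a median of -4.4 kcal/mol; its middle eight tenths run from -6.0 kcal/mol to -3.3 kcal/mol: this step lies inside that span. For a next step computed alike expect the barrier at B3LYP-D3(BJ)/def2-SVP within 1.6 kcal/mol of its barrier at B3LYP/def2-SVP plus the class's median: of the steps counted, eight of ten or more bear that out. This step itself: 73.5 kcal/mol at B3LYP/def2-SVP against 69.5 kcal/mol at B3LYP-D3(BJ)/def2-SVP, 4.0 kcal/mol apart; with the median added 69.1 kcal/mol, 0.4 kcal/mol apart: within the allowance. This step belongs to the 76 steps counted.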